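Which bonds are made and broken in `CO[C@H:5](C)[CH2:3][S@:7](C)=[O:9]>>CO[C:5](C)=[CH2:3].C[S:7][OH:9]`, and what stands at the reacting atoms?

The step drawn here, read from left to right, is a sulfoxide syn elimination.

H5 passes from C5 to O9: H5-O9 forms and H5-C5 breaks. C3-S7 breaks as well, C5-C3 rises to a double bond, and S7-O9 drops to a single bond. The reactant `CO[C@H:5](C)[CH2:3][S@:7](C)=[O:9]` is a methyl sulfoxide: S7 bears a methyl group, the oxygen O9 and the methylene carbon C3. C3 is bonded to C5, a stereocentre that carries H5, a methyl group and a methoxy group; S7 is a stereocentre as well. One product, `[CH2:3]=[C:5](C)OC`, is an enol ether with its methoxy group and methyl group on C5 and with C3 as its methylene end. The other, `C[S:7][OH:9]`, is a sulfenic acid: S7 bears a methyl group and O9, and O9 bears the former H5.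

One level serves throughout, B3LYP-D3(BJ)/def2-SVP, and the energies are electronic; every structure stays as optimised in the gas phase; a solvent model changes the energy alone; the zero of every barrier is the reactant at its lowest located minimum. For this step a barrier of 29.6 kcal/mol in a conductor-like polarizable continuum model of acetonitrile stands beside one of 29.1 kcal/mol in the SMD (solvation model based on density) continuum model of acetonitrile; that makes a shift of -0.5 kcal/mol. Looking at all 96 counted steps of this class, the shift of the barrier has -0.8 kcal/mol as its median and -1.0 kcal/mol to -0.4 kcal/mol as the span of eight in ten; this step, itself counted, lies within that span. As for a further step of this class, its barrier in the conductor-like model of acetonitrile less 0.8 kcal/mol stands for the one in the SMD model of acetonitrile; the margin that goes with the estimate is 0.4 kcal/mol (so far does the span reach from its median); what the margin covers is the shift's spread among the counted steps, not a model's error. This step's barrier by the rule is 29.6 kcal/mol less 0.8 kcal/mol, which is 28.8 kcal/mol; the calculation in the SMD model of acetonitrile gives 29.1 kcal/mol, so that 0.3 kcal/mol lies between the two, inside the margin; had nothing been taken off, 0.5 kcal/mol would lie between the two. On the same geometries the more reliable ωB97M-V/def2-TZVP puts this step's gas-phase barrier 12.3 kcal/mol higher than B3LYP-D3(BJ)/def2-SVP does.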